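The question is how high the barrier of the step `c1cc(cc(c1F)S(N1C[C@H:6]([O:9][C:3](=[O:2])C)[CH2:8]N(C)CC1)(=O)=O)C(Nc1cc(c(cc1)F)Cl)=O>>[OH:2][C:3](=[O:9])C.C1[CH:6]=[CH:8]N(CCN1S(c1c(ccc(C(Nc2ccc(F)c(c2)Cl)=O)c1)F)(=O)=O)C` comes out and how long the bonds that change are at its transition state.

The forecaster could see the structures, the bonds that change, the level and the medium, and it could see no number of the calculation. As drawn, the step is a loss of acetic acid from an acetate.

The reactant has a seven-membered ring with two nitrogen atoms, one bearing a methyl group and the other a sulfonyl group. O9 joins the ring carbon C6 to C3, and C3 carries a methyl group and the carbonyl oxygen O2. The neighbouring ring carbon C8 bears H8 and is bonded to the nitrogen with the methyl group. O2-H8 forms, O9-C6 and C8-H8 break, and C6-C8 becomes a double bond. In the acetic acid, C3-O2 becomes a single bond and C3-O9 turns into a double bond.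

The forecaster pictured O2 taking H8 from C8 in one step, with the O9-C6 cleavage running ahead of the proton transfer. It reasoned that C6 would carry partial positive charge beside an acetate-like fragment. The forecaster judged that a secondary carbon at C6 would favour this polarisation. The forecaster argued that the sulfonamide nitrogen one carbon from C6 would destabilise positive charge there. The forecaster thought that the amine nitrogen on C8 could give only limited help to the new double bond. The forecaster concluded that these effects would roughly cancel, with a slight net penalty from the sulfonyl group. The forecaster assumed that a purely electronic barrier should sit above an activation energy, since it would lack zero-point softening from the lost carbon-hydrogen stretch. For the geometry, the forecaster expected the breaking O9-C6 bond to be well stretched. It reasoned that H8 would be in flight and somewhat closer to oxygen than to carbon, given the basic acetate-like oxygen.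

The source of both geometries and energies is OrbMol v2 (a neural network potential). The potential stands in for ωB97M-V/def2-TZVPD. Each electronic energy carries a correction from a small network trained on similar steps at the potential's target DFT level. Gas-phase electronic energy is meant, measured from the minimum on the reactant side.

For this step the calculation yields a barrier that comes to 49.1 kcal/mol. The blind forecast of 48.0 kcal/mol for the barrier lay 1.1 kcal/mol too low. Next comes an energy of reaction of -0.1 kcal/mol from one end of the path to the other, with the products still together as one complex. The barrier belongs to one starting conformer.

Now the geometry of the saddle point. Wiberg bond orders are those of GFN2-xTB. The two bonds to H8 appear as C8-H8 with a bond order of 0.53 at the saddle and O2-H8 with a bond order of 0.27. Around C3 the two carbon-oxygen bonds appear as C3-O2 with a bond order of 1.45 and C3-O9 with a bond order of 1.46. The bonds in question at C6 show C6-C8 with a bond order of 1.31 and O9-C6 with a bond order of 0.28.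

On the carbon side of the proton, the optimised structures have C8-H8 at 1.10 Å at the reactant end and C8-H8 at 1.25 Å in the transition state. On the oxygen side, the computed structures have an O2-H8 length of 0.98 Å at the product end and O2-H8 at 1.43 Å at the transition state. The forecast of 1.27 Å for O2-H8 came out 0.16 Å too short. The guess that H8 would be closer to oxygen than to carbon did not hold. For the leaving oxygen, the calculation yields O9-C6 of length 1.45 Å at the path's reactant end and O9-C6 at 2.07 Å in the transition structure. The forecast of 2.12 Å for O9-C6 turned out 0.05 Å too long. Zero-point energy is missing from the electronic energies, while a hydrogen moves in this step.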